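Here is the step on the board: `Cl[C:6]1=[CH:3]C[CH:2]=[CH:5]1.C/[N:7]=[CH:4]/C1CCC1>>C[N:7]1[C@H:2]2C[C@H:3]([C:6](Cl)=[CH:5]2)[C@H:4]1C1CCC1`. The forecaster's first thought was that the carbon-nitrogen double bond should be a poor acceptor. It reasoned that the nitrogen carried only a methyl and that C4 carried only a saturated ring. The step drawn here, read from left to right, is a hetero-Diels-Alder reaction of a diene with a heterodienophile. Partner A is `Cl[C:6]1=[CH:3]C[CH:2]=[CH:5]1`, which bears C2, C3, C5 and C6, and partner B is `C/[N:7]=[CH:4]/C1CCC1`, which bears C4 and N7.

Read the drawing slowly with me. Partner A is a five-membered ring in which a methylene links C2 and C3, and C6, the neighbour of C3, bears the chlorine. Partner B has a methyl on N7 and a cyclobutyl ring on C4. Which bonds must change? Two bonds form, C3-C4 and C2-N7. C6-C5 rises to a double bond, while C3-C6, C5-C2 and C4-N7 each drops to a single bond.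

Back to the forecaster's reasoning. What should a poor acceptor cost you? The forecaster judged that it would mean a barrier above that of an activated partner on the same ring. And the two new contacts? The forecaster reasoned that the lone pair of the chlorine would push electron density onto C3. It expected C3 to be the more nucleophilic end and C4 to be the electrophilic end. The C3-C4 distance should therefore come out the shorter of the two. The C2-N7 distance was thought to stay the longer, since nitrogen should be the less electrophilic end and its lone pair and methyl should repel the ring. Where would that leave the transition state? The forecaster concluded that both forming bonds would still be away from their final lengths, and it expected a central transition state.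

Now leave the forecast and open the calculation. What does the saddle point look like? It carries a single imaginary frequency of 496i cm-1, and the path has a single stage. Take the new carbon-carbon bond: the optimised structure has C3-C4 at 2.10 Å at the transition state, and the forecast of 2.15 Å for C3-C4 is 0.05 Å longer than the calculated value and counts as a hit. Compare C3-C4 at 1.57 Å at the product end of the path. Now the carbon-nitrogen contact, where the same structure has C2-N7 at 2.10 Å at the transition state. The forecast of 2.45 Å for C2-N7 is 0.35 Å longer than the calculated value. Set beside that C2-N7 at 1.49 Å at the product end of the path.

How far have the bonds come? The bond orders are of Wiberg's kind, in the IAO basis and the charges are IAO charges, at B3LYP-D3(BJ)/def2-SVP. The forming bonds show C3-C4 with a bond order of 0.44 at the transition state and C2-N7 with a bond order of 0.40. Inside partner A you see C6-C5 with a bond order of 1.41, C3-C6 with a bond order of 1.35 and C5-C2 with a bond order of 1.39. Partner B keeps C4-N7 with a bond order of 1.43. Expressed as progress, C3-C4 stands at 46% of its change in bond order, and C2-N7 stands at 42% of its change in bond order. At the transition state, C3-C4 and C2-N7 are about equally far along. On average the two forming bonds stand at 44% of their change in bond order at the transition state. Turning to the look of the transition state as a whole, the blind forecast that the transition state would be central holds: this is a central transition state.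

Which way does charge travel at this point? Partner A has given up 0.09 e of charge at the transition state, and partner B has taken up 0.09 e of charge at the transition state. What of the frontier orbitals? The gap from the HOMO of partner B to the LUMO of partner A at B3LYP-D3(BJ)/def2-SVP, 5.8 eV, is smaller than the gap from the HOMO of partner A to the LUMO of partner B at B3LYP-D3(BJ)/def2-SVP, 6.1 eV.

Now we come to energies. The setting, unless another is named: electronic energy, ωB97M-V/def2-TZVP//B3LYP-D3(BJ)/def2-SVP, the gas phase, with a barrier measured from the separated molecules. What must the partners pay to reach their transition-state shapes? The electronic distortion energy of partner A at B3LYP-D3(BJ)/def2-SVP in the gas phase, 22.0 kcal/mol, is larger than that of partner B, 16.5 kcal/mol. And what do they get back on meeting? The 22.0 kcal/mol of electronic energy to distort partner A, the 16.5 kcal/mol of electronic energy to distort partner B and the electronic interaction energy of -20.5 kcal/mol between them add up to the barrier of 18.0 kcal/mol in electronic energy above the separated molecules at B3LYP-D3(BJ)/def2-SVP in the gas phase. Where does the whole step end up? It comes with a reaction energy that comes to -19.4 kcal/mol in electronic energy between the separate, relaxed molecules of the two sides at ωB97M-V/def2-TZVP//B3LYP-D3(BJ)/def2-SVP in the gas phase. One last question for you: how high is the climb? The calculation arrives at a 22.3 kcal/mol barrier in electronic energy above the separated molecules at ωB97M-V/def2-TZVP//B3LYP-D3(BJ)/def2-SVP in the gas phase. The blind forecast of 26.0 kcal/mol for the barrier in electronic energy above the separated molecules at ωB97M-V/def2-TZVP//B3LYP-D3(BJ)/def2-SVP in the gas phase lies 3.7 kcal/mol over the calculated value.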